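Start with what sits around the reacting atoms in `CC(C)(C)/[CH:2]=[CH:6]/[CH2:4][O:1][C:5](=[NH:3])C(Cl)(Cl)Cl`. C2 carries a tert-butyl group and one hydrogen, and it is double-bonded to C6. C6 is joined to the methylene carbon C4, and C4 holds the oxygen O1. O1 is bonded to C5, which carries the trichloromethyl group and a double bond to the nitrogen N3, and N3 bears one hydrogen.

Where does this end up? The product is `[CH2:4]=[CH:6][C@H:2]([NH:3][C:5](=[O:1])C(Cl)(Cl)Cl)C(C)(C)C`, with the tert-butyl group still on C2, N3 now bonded to C2, and a vinyl group beside it. Which bonds change? N3-C2 forms and O1-C4 breaks. C5-O1 rises to a double bond, and so does C4-C6. N3-C5 drops to a single bond, and so does C6-C2. At the transition state the reacting atoms form a chair ring of six atoms: O1, C5, N3, C2, C6 and C4.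

What would you expect from these structures alone? The forecaster reasoned that a pericyclic shift like this one would run in a single stage with one transition state and no intermediate. The forecaster argued that the carbonyl developing on C5 would make O1 a good leaving partner. It reasoned that the tert-butyl group on C2 could stabilize partial positive charge as O1-C4 loosened. The trichloromethyl group was thought to pull electron density from C5 and reinforce this effect. The forecaster concluded that O1-C4 would change before N3-C2 along the path. The forecaster reasoned that turning the imidate into an amide would make the step strongly exothermic. The forecaster judged that both bonds would be partly changed at a central transition state. The forecaster assumed a neutral sigmatropic rearrangement with no catalyst, and it judged that the barrier would be in the usual range for one.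

Now let us walk the path, and you need two conventions for that. Unless something else is named, an energy here is an electronic energy at B3LYP-D3(BJ)/def2-SVP in the gas phase, and a barrier is counted from the minimum at the reactant end of the path. Also, bond orders are Wiberg bond orders in the IAO basis.

On the way up, keep your eye on two pairs of atoms: N3 with C2, and O1 with C4. 24% into the stretch of the path in which the bonds change, the electronic energy at B3LYP-D3(BJ)/def2-SVP in the gas phase stands at 21.4 kcal/mol above the minimum at the reactant end of the path; N3-C2 is 2.46 Å long (bond order 0.08), O1-C4 is 1.66 Å long (0.71).

How high is the top of the path? The calculation arrives at a barrier in electronic energy above the minimum at the reactant end of the path at B3LYP-D3(BJ)/def2-SVP in the gas phase that comes to 28.3 kcal/mol. Beside it stands a barrier in electronic energy above the minimum at the reactant end of the path at ωB97M-V/def2-TZVP//B3LYP-D3(BJ)/def2-SVP in the gas phase that comes to 33.5 kcal/mol. The blind forecast of 28.0 kcal/mol for the barrier in electronic energy above the minimum at the reactant end of the path at B3LYP-D3(BJ)/def2-SVP in the gas phase was 0.3 kcal/mol too low, which counts as a hit.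

Where on the path does that top lie? The transition state lies at 48% of the stretch of the path in which the bonds change. The blind forecast that the transition state would be central holds: judged by how far the bond changes have come, the transition state is central.

Do the two bonds change together, or one after the other? Look at the saddle point itself. At the transition state, O1-C4 is further along than N3-C2. Now compare the midpoints of the two changes. O1-C4 reaches half of its change at 41% of the stretch of the path in which the bonds change, and N3-C2 reaches half of its change at 63% of that stretch. The blind forecast that O1-C4 would change before N3-C2 along the path holds: along the path N3-C2 lags behind O1-C4.

And how many stages does the whole passage have? The forecast that the path would run in one stage holds: the path runs in one stage.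

Finally, follow the same two pairs of atoms toward the product end of the path. 99% into the stretch of the path in which the bonds change, the electronic energy at B3LYP-D3(BJ)/def2-SVP in the gas phase stands at 4.0 kcal/mol above the minimum at the reactant end of the path; N3-C2 is 1.58 Å long (bond order 0.88), O1-C4 is 2.50 Å long (0.03).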